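`COC(OC)/[CH:9]=[CH:4]\[CH2:7][N:1]=[N+:3]=[N-:8]`

The reactant carries an azide group on the methylene carbon C7, attached through N1, and C7 is bonded to the alkene carbon C4. At the other end of that double bond stands C9, which bears the carbon of the dimethyl acetal group. The terminal azide nitrogen N8 carries the formal negative charge, and the central nitrogen N3 carries the formal positive charge. The reaction as drawn is `COC(OC)/[CH:9]=[CH:4]\[CH2:7][N:1]=[N+:3]=[N-:8]>>COC(OC)[C@@H:9]([CH:4]=[CH2:7])[N:8]=[N+:3]=[N-:1]`. Reading the two sides atom by atom, N8-C9 forms and N1-C7 breaks, while C7-C4 rises to a double bond and C4-C9 drops to a single bond. The azide group thus ends on C9, next to the acetal carbon, attached through N8, and C4 and C7 become a terminal alkene. As drawn, from left to right, this step is a [3,3]-sigmatropic shift of an allylic azide (Winstein rearrangement).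

How high is the barrier of this step, and which number does that question mean, given that one saddle point can be quoted in several ways? As a reference for the energies, what follows is electronic energy at ωB97M-V/def2-TZVP on geometries from B3LYP-D3(BJ)/def2-SVP in the gas phase, with each barrier counted from the reactant at its lowest located minimum, wherever nothing else is named. For this saddle point the calculation gives a 27.8 kcal/mol barrier at ωB97M-V/def2-TZVP//B3LYP-D3(BJ)/def2-SVP in the gas phase, in electronic energy, above the reactant at its lowest located minimum.

What do the other kinds of energy make of it? With the zero-point term included, the computed value is a 26.6 kcal/mol barrier at ωB97M-V/def2-TZVP//B3LYP-D3(BJ)/def2-SVP in the gas phase, in electronic energy with zero-point energy, above the reactant at its lowest located minimum. On the method that produced the geometries, at B3LYP-D3(BJ)/def2-SVP in the gas phase, electronic energy with zero-point energy in place of electronic energy lowers the barrier, counted from the reactant at its lowest located minimum, by 1.2 kcal/mol. Enthalpy comes next, as a 26.1 kcal/mol barrier at ωB97M-V/def2-TZVP//B3LYP-D3(BJ)/def2-SVP in the gas phase, in enthalpy, above the reactant at its lowest located minimum. The matching comparison is this: at B3LYP-D3(BJ)/def2-SVP in the gas phase, enthalpy in place of electronic energy lowers the barrier, counted from the reactant at its lowest located minimum, by 1.7 kcal/mol. The free energy of activation is the difference in Gibbs free energy between the saddle point and the reactant, the quantity that enters the rate constant of transition state theory. The step then has a 28.3 kcal/mol barrier at ωB97M-V/def2-TZVP//B3LYP-D3(BJ)/def2-SVP in the gas phase, in free energy (harmonic, 1 atm), above the reactant at its lowest located minimum. For the same method as before, at B3LYP-D3(BJ)/def2-SVP in the gas phase, free energy (harmonic, 1 atm) in place of electronic energy moves the barrier, counted from the reactant at its lowest located minimum, by 0.5 kcal/mol: the two values count as about the same. A treatment of the low modes brings a 27.5 kcal/mol barrier at ωB97M-V/def2-TZVP//B3LYP-D3(BJ)/def2-SVP in the gas phase, in free energy (low modes after Grimme, 1 atm), above the reactant at its lowest located minimum. Its comparison runs in the same manner: at B3LYP-D3(BJ)/def2-SVP in the gas phase, free energy (low modes after Grimme, 1 atm) in place of electronic energy moves the barrier, counted from the reactant at its lowest located minimum, by 0.3 kcal/mol: the two values count as about the same. A change of standard state gives a 28.3 kcal/mol barrier at ωB97M-V/def2-TZVP//B3LYP-D3(BJ)/def2-SVP in the gas phase, in free energy (harmonic, 1 M), above the reactant at its lowest located minimum. With both treatments applied, the step has a 27.5 kcal/mol barrier at ωB97M-V/def2-TZVP//B3LYP-D3(BJ)/def2-SVP in the gas phase, in free energy (low modes after Grimme, 1 M), above the reactant at its lowest located minimum.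

The remaining variable is the level of theory on unchanged geometries. The barrier in electronic energy above the reactant at its lowest located minimum in the gas phase, always with the saddle point and the minima on both sides as optimised at B3LYP-D3(BJ)/def2-SVP, comes to 26.1 kcal/mol at B3LYP-D3(BJ)/def2-SVP, 23.1 kcal/mol at B3LYP-D3(BJ)/6-31G(d), 26.9 kcal/mol at PBE0-D3(BJ)/def2-TZVP, 32.3 kcal/mol at ωB97X-D/def2-SVP and 27.8 kcal/mol at ωB97M-V/def2-TZVP. Taken singly against the geometries' own level, in electronic energy in the gas phase, the change from B3LYP-D3(BJ)/def2-SVP to B3LYP-D3(BJ)/6-31G(d)//B3LYP-D3(BJ)/def2-SVP lowers the barrier, counted from the reactant at its lowest located minimum, by 3.0 kcal/mol. In a second comparison, in electronic energy in the gas phase, the change from B3LYP-D3(BJ)/def2-SVP to PBE0-D3(BJ)/def2-TZVP//B3LYP-D3(BJ)/def2-SVP moves the barrier, counted from the reactant at its lowest located minimum, by 0.8 kcal/mol: the two values count as about the same. In a third, in electronic energy in the gas phase, the change from B3LYP-D3(BJ)/def2-SVP to ωB97X-D/def2-SVP//B3LYP-D3(BJ)/def2-SVP raises the barrier, counted from the reactant at its lowest located minimum, by 6.2 kcal/mol.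

Where does the step lead? The shift has a 1.3 kcal/mol reaction energy at B3LYP-D3(BJ)/def2-SVP in the gas phase, in electronic energy, between the minima at the two ends of the path. The shift has a 1.0 kcal/mol reaction energy at ωB97M-V/def2-TZVP//B3LYP-D3(BJ)/def2-SVP in the gas phase, in electronic energy, between the minima at the two ends of the path.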